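Let us read the two reactions off the page before any number comes in. The amino member is `O[C:5](O)=[O:2].C[C:6](N)=[CH2:4]>>C[C:6]1(N)[C:5](O)(O)[O:2][CH2:4]1`, and the methyl member is `O[C:5](O)=[O:2].C[C:6](C)=[CH2:4]>>C[C:6]1(C)[C:5](O)(O)[O:2][CH2:4]1`. One partner is the same in both, `[O:2]=[C:5](O)O`, whose carbon C5 bears two hydroxyl groups and a double bond to O2. The other partner is an alkene with C6 at one end of the double bond and the methylene carbon C4 at the other. Which bonds must change? C6-C5 forms, C4-O2 forms, and the four reacting atoms make a ring of four atoms. Between reactant and product, C6-C4 drops to a single bond and C5-O2 drops to a single bond.

Where does the one change sit? It sits on C6, an atom that gains a bond. In `C=C(C)N` that carbon carries a methyl group and an amino group; in `C=C(C)C` it carries two methyl groups. Nothing else differs.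

What would you say with the structures alone in front of you? The forecaster reasoned that closing a four-membered ring from two double bonds would polarise the transition state. It pictured positive character building on C6 while O2 engaged C4. A methyl group was expected to steady such a charge only weakly. The forecaster argued that the lone pair of the amino nitrogen would feed directly into C6 and spread the charge onto nitrogen. It judged that the costs on the amino side would weigh little against that gain, so the amino member should benefit at the transition state.

Now you need energies, and a convention for them: energies are given in electronic energy at B3LYP-D3/TZVP in the gas phase, unless something else is named, and a barrier is counted from the separate reactants, each as the data set optimised it on its own. The energies are the RGD1 data set's own, at B3LYP-D3/TZVP; the set assigned each saddle point to its reaction with a trained classifier and reports no path followed from any of them at a DFT level; bond orders and charges are ours, at B3LYP-D3(BJ)/def2-SVP on the data set's geometries.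

How do the two barriers stand? The calculation gives a clear difference: the barrier in electronic energy at B3LYP-D3/TZVP in the gas phase (above the separate reactants, each as the data set optimised it on its own) of the amino member lies 5.4 kcal/mol above that of the methyl member. On which member sits where: the blind forecast that the amino member would have the lower barrier does not hold: the barrier in electronic energy at B3LYP-D3/TZVP in the gas phase (above the separate reactants, each as the data set optimised it on its own) for the amino member, 59.1 kcal/mol, is higher than that for the methyl member, 53.7 kcal/mol. On the size of the gap: the blind forecast of 6.0 kcal/mol for the gap by which the amino member would lie below the other, both barriers taken in electronic energy at B3LYP-D3/TZVP in the gas phase (above the separate reactants, each as the data set optimised it on its own), came out 11.4 kcal/mol too large.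

Next, look at the two saddle points side by side. A word on terms: by bond order is meant the Wiberg bond order in the IAO basis, by charge the IAO charge, at B3LYP-D3(BJ)/def2-SVP on the data set's geometries. The group that was changed stands on C6. What charge does the calculation put on that carbon? Here the charge on C6 at the transition state of the amino member, -0.02 e, is more positive than that at the transition state of the methyl member, -0.10 e. Both values are negative, so at this level they do not bear out the forecaster's picture of positive character on C6. Its neighbour in the alkene is C4, and there the charge on C4 at the transition state of the amino member, -0.07 e, is more negative than that at the transition state of the methyl member, -0.04 e. What of the two new bonds and of the atoms of the other partner? In the calculation the two members are about the same in the share of its change in bond order that C6-C5 has made, the share of its change in bond order that C4-O2 has made, the charge on O2 and the charge on C5, all at the transition state.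

Finally, where do the two products lie? According to the calculation, the reaction energy in electronic energy at B3LYP-D3/TZVP in the gas phase (between the molecules of the two sides, each as the data set optimised it on its own) for the methyl member, 5.0 kcal/mol, is lower than that for the amino member, 7.7 kcal/mol.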